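Two bonds are at stake in `C/[N:4]=[CH:6]/[CH:2]=[C:3](/C)[CH3:5]>>C[NH:4]/[CH:6]=[CH:2]\[C:3](C)=[CH2:5]`: H5-N4 forms and H5-C5 breaks.

The step drawn here, read from left to right, is a [1,5] sigmatropic shift of hydrogen from a methyl group, cis to the imine carbon and facing the lone pair of nitrogen, to the nitrogen of a 1-azadiene, giving a dienamine.

Read the drawing the way a synthetic chemist reads any scheme, atom by atom. C5 is a methyl carbon on C3, and it gives up H5 to N4, which ends up carrying that hydrogen beside its own methyl group. The rest of the change runs along the chain: C5-C3 rises to a double bond, C2-C6 rises to a double bond, C3-C2 drops to a single bond and C6-N4 drops to a single bond.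

The saddle point of this step and the minima on both sides were optimised at B3LYP-D3(BJ)/def2-SVP in the gas phase, and every other level here is a single point on those geometries. Three things are open. How high is the barrier? What energy separates the two ends of the step? And how far do those numbers differ from one level to the next?

To keep the counting straight, barriers are counted from the reactant at its lowest located minimum; unless something else is named they are given in electronic energy, in the gas phase, at B3LYP-D3(BJ)/def2-SVP. For H5 to pass from C5 to N4, the calculation gives a barrier of 26.0 kcal/mol above the reactant at its lowest located minimum, in electronic energy at B3LYP-D3(BJ)/def2-SVP in the gas phase. Reaching the dienamine carries a reaction energy of 3.6 kcal/mol between the reactant and the product, each at its lowest located minimum, in electronic energy at B3LYP-D3(BJ)/def2-SVP in the gas phase.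

Start with a change of basis set alone, with the functional staying put. The saddle point now comes with a barrier of 29.8 kcal/mol above the reactant at its lowest located minimum, in electronic energy at B3LYP-D3(BJ)/6-31G(d)//B3LYP-D3(BJ)/def2-SVP in the gas phase. The two ends of the step stand apart by a reaction energy of 7.5 kcal/mol between the reactant and the product, each at its lowest located minimum, in electronic energy at B3LYP-D3(BJ)/6-31G(d)//B3LYP-D3(BJ)/def2-SVP in the gas phase. From B3LYP-D3(BJ)/def2-SVP to B3LYP-D3(BJ)/6-31G(d)//B3LYP-D3(BJ)/def2-SVP the barrier, counted from the reactant at its lowest located minimum, rises by 3.8 kcal/mol; both barriers are in electronic energy in the gas phase.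

Now keep the basis set of the geometry's own level and change the functional. One such choice yields a barrier of 24.0 kcal/mol above the reactant at its lowest located minimum, in electronic energy at PBE0-D3(BJ)/def2-SVP//B3LYP-D3(BJ)/def2-SVP in the gas phase. Beside it stands a reaction energy of 3.1 kcal/mol between the reactant and the product, each at its lowest located minimum, in electronic energy at PBE0-D3(BJ)/def2-SVP//B3LYP-D3(BJ)/def2-SVP in the gas phase. From B3LYP-D3(BJ)/def2-SVP to PBE0-D3(BJ)/def2-SVP//B3LYP-D3(BJ)/def2-SVP the barrier, counted from the reactant at its lowest located minimum, falls by 2.0 kcal/mol; both barriers are in electronic energy in the gas phase.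

A second choice of that kind yields a barrier of 27.3 kcal/mol above the reactant at its lowest located minimum, in electronic energy at ωB97X-D/def2-SVP//B3LYP-D3(BJ)/def2-SVP in the gas phase. For the dienamine it has a reaction energy of 3.2 kcal/mol between the reactant and the product, each at its lowest located minimum, in electronic energy at ωB97X-D/def2-SVP//B3LYP-D3(BJ)/def2-SVP in the gas phase. From B3LYP-D3(BJ)/def2-SVP to ωB97X-D/def2-SVP//B3LYP-D3(BJ)/def2-SVP the barrier, counted from the reactant at its lowest located minimum, rises by 1.3 kcal/mol; both barriers are in electronic energy in the gas phase.

Two levels remain, each with a new functional and a new basis set. The passage of H5 there costs a barrier of 28.2 kcal/mol above the reactant at its lowest located minimum, in electronic energy at M06-2X/6-311+G(d,p)//B3LYP-D3(BJ)/def2-SVP in the gas phase. The same level has a reaction energy of 2.3 kcal/mol between the reactant and the product, each at its lowest located minimum, in electronic energy at M06-2X/6-311+G(d,p)//B3LYP-D3(BJ)/def2-SVP in the gas phase. From B3LYP-D3(BJ)/def2-SVP to M06-2X/6-311+G(d,p)//B3LYP-D3(BJ)/def2-SVP the barrier, counted from the reactant at its lowest located minimum, rises by 2.2 kcal/mol; both barriers are in electronic energy in the gas phase.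

The last level on the list has a barrier of 29.2 kcal/mol above the reactant at its lowest located minimum, in electronic energy at ωB97M-V/def2-TZVP//B3LYP-D3(BJ)/def2-SVP in the gas phase. Across the whole step it gives a reaction energy of 3.4 kcal/mol between the reactant and the product, each at its lowest located minimum, in electronic energy at ωB97M-V/def2-TZVP//B3LYP-D3(BJ)/def2-SVP in the gas phase. From B3LYP-D3(BJ)/def2-SVP to ωB97M-V/def2-TZVP//B3LYP-D3(BJ)/def2-SVP the barrier, counted from the reactant at its lowest located minimum, rises by 3.2 kcal/mol; both barriers are in electronic energy in the gas phase.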